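Take a look with me at this step, `[CH2:6]=[NH+:5][CH2-:8].C[C:7]#[C:9]c1ccc(F)cc1>>C[C:7]1=[C:9](c2ccc(F)cc2)[CH2:8][NH:5][CH2:6]1`, and start with what sits on the reacting atoms. Partner A is `[CH2:6]=[NH+:5][CH2-:8]`, which bears N5, C6 and C8, and partner B is `C[C:7]#[C:9]c1ccc(F)cc1`, which bears C7 and C9. On partner A, C6 and C8 are both methylene ends, and N5 between them carries one hydrogen and the positive formal charge, while C8 carries the negative formal charge. On partner B, C7 bears a methyl group and C9 bears a fluorophenyl ring. As drawn, from left to right, this step is a 1,3-dipolar cycloaddition of an azomethine ylide to an alkyne.

Which bonds have to change? The product, `C[C:7]1=[C:9](c2ccc(F)cc2)[CH2:8][NH:5][CH2:6]1`, has a five-membered ring, closed by the two new bonds C6-C7 and C8-C9. C6-N5 drops to a single bond, and C7-C9 is drawn triple in partner B and double in the product.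

What would you expect from the drawing alone? The forecaster reasoned that an ylide with only hydrogens on its ends should donate electrons into the empty orbital of the triple bond. The forecaster judged that this alkyne would not be strongly activated, and it guessed a height for the free-energy barrier from that, with the entropic cost of uniting two molecules added on. The forecaster reasoned that the attacking ylide end should engage C7, because negative charge pushed onto C9 would be spread into the fluorophenyl ring. It expected the contact at C9 to trail, because the carbon bearing the ring would have to rehybridize later. The forecaster concluded that C6-C7 would be further along than C8-C9 at the transition state, and it guessed a length for each of the two.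

Now turn to the transition state, where you meet the five reacting atoms in a ring. How long are the new bonds at this point? The optimised structure has C6-C7 at 2.41 Å and C8-C9 at 2.58 Å at the transition state. The forecast of 2.25 Å for C6-C7 is 0.16 Å shorter than the calculated value. The forecast of 2.45 Å for C8-C9 is 0.13 Å shorter than the calculated value and counts as a hit. For scale, the path ends with C6-C7 at 1.52 Å at the product end of the path and C8-C9 at 1.53 Å.

How far has each bond come? The bond orders are of Wiberg's kind, in the IAO basis and the charges are IAO charges, at B3LYP-D3(BJ)/def2-SVP. C6-C7 has covered 22% of the way to its product bond order at the transition state, and C8-C9 has covered 16% of the way to its product bond order. And what of the bonds present at the start? At the saddle point you find a C6-N5 bond order of 1.33 at the transition state, an N5-C8 bond order of 1.39 and a C7-C9 bond order of 2.52. Where between reactant and product does this point lie? On average the two forming bonds stand at 19% of their change in bond order, and this is an early transition state. Along the path the bonds change in one stage. The blind forecast that C6-C7 would be further along than C8-C9 at the transition state has the numbers leaning in its favour: they put C6-C7 ahead, though not by enough on every measure for a firm call.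

Which partner gives up charge as the two meet? Partner A has given up 0.16 e of charge at the transition state, and partner B has taken up 0.16 e of charge at the transition state.

Energies come next. Unless the sentence names something else, read every energy as free energy (low modes after Grimme, 1 atm) at ωB97M-V/def2-TZVP on geometries from B3LYP-D3(BJ)/def2-SVP in the gas phase and every barrier as measured from the separated molecules. Among the frontier orbitals, the gap from the HOMO of partner A to the LUMO of partner B at B3LYP-D3(BJ)/def2-SVP, 3.5 eV, is smaller than the gap from the HOMO of partner B to the LUMO of partner A at B3LYP-D3(BJ)/def2-SVP, 6.3 eV. What does it cost you to bend each partner into shape? The electronic distortion energy of partner A at B3LYP-D3(BJ)/def2-SVP in the gas phase, 4.8 kcal/mol, is smaller than that of partner B, 7.4 kcal/mol. Against that cost stands an electronic interaction energy of -11.3 kcal/mol between the two distorted partners at the transition state at B3LYP-D3(BJ)/def2-SVP in the gas phase.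

And how high is the barrier? For the climb itself, the calculation gives a barrier of 17.1 kcal/mol above the separated molecules, in free energy (low modes after Grimme, 1 atm) at ωB97M-V/def2-TZVP//B3LYP-D3(BJ)/def2-SVP in the gas phase. The blind forecast of 17.0 kcal/mol for the barrier in free energy (low modes after Grimme, 1 atm) above the separated molecules at ωB97M-V/def2-TZVP//B3LYP-D3(BJ)/def2-SVP in the gas phase lies 0.1 kcal/mol under the calculated value and counts as a hit. Where does the step end? The step closes with a -66.0 kcal/mol reaction energy between the separate, relaxed molecules of the two sides, in free energy (low modes after Grimme, 1 atm) at ωB97M-V/def2-TZVP//B3LYP-D3(BJ)/def2-SVP in the gas phase.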